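The question is which bonds change in the step `CCC[C:7]1=[CH:9][CH2:1][S:4](=O)(=O)[CH2:8]1>>CCC[C:7]([CH:9]=[CH2:1])=[CH2:8].O=[S:4]=O`, and what barrier the calculation gives for it.

A propyl chain sits on C7, one of the two carbons of the ring's double bond; the other, C9, carries a single hydrogen. C1 and C8 are methylene groups, and each stands between one of those two alkene carbons and the sulfur S4, which bears two oxo oxygens. The step drawn here, read from left to right, is a cheletropic loss of sulfur dioxide from a 3-sulfolene to a diene.

The reactant is a neutral five-membered ring of four carbons and one sulfur, and it runs S4, C1, C9, C7, C8 and back to S4. The two methylene groups differ as drawn: C8 is bonded to C7, the carbon with the propyl chain, whereas C1 is bonded to C9, the carbon with the hydrogen. The propyl chain lies outside the ring, and its three carbons carry no label.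

Two bonds break: C1-S4 and C8-S4, the two bonds that tie the sulfur into the ring. No bond forms between atoms that stand apart in the reactant. The carbon chain C1, C9, C7, C8 stays in one piece, and its bond orders change: C1-C9 rises to a double bond, C7-C8 rises to a double bond, and C9-C7 drops to a single bond. The diene has its double bonds at the two ends of that chain, with C1 and C8 now methylene ends bearing no sulfur. S4 leaves with its two oxygens and no bond to carbon, as the separate neutral molecule `O=S=O`. No hydrogen changes its atom in this step.

The geometries come from B3LYP-D3(BJ)/def2-SVP; the barriers, electronic energies in the gas phase, count from the reactant at its lowest located minimum. The barrier of this step: 20.1 kcal/mol at B3LYP-D3(BJ)/def2-SVP; 25.6 kcal/mol at B3LYP-D3(BJ)/def2-TZVP; the move, +5.5 kcal/mol. The class's own record, 477 steps computed alike: a median move of +5.2 kcal/mol, eight of ten from +3.7 kcal/mol to +6.3 kcal/mol: this step lies inside that span. A next step of this class computed alike: its barrier at B3LYP-D3(BJ)/def2-SVP plus the class's median, give or take 1.5 kcal/mol, is what to expect at B3LYP-D3(BJ)/def2-TZVP: it held in eight of ten or more of these steps. For this step too the sum came within the allowance: 25.3 kcal/mol, 0.3 kcal/mol from its barrier at B3LYP-D3(BJ)/def2-TZVP. On the same geometries the more reliable ωB97M-V/def2-TZVP gives this step a barrier of 34.8 kcal/mol.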